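Which bonds change, between which named atoms, and what does each reacting atom bear on either side of `CC(=O)O/[C:9]([CH:2]=[CH2:7])=[CH:1]/[CH:4]=[CH:11]\[CH3:3]>>CC(=O)O[C:9](=[CH:2]/[CH3:7])/[CH:1]=[CH:4]\[CH:11]=[CH2:3]`?

The reactant is an open chain of seven carbons, in the sequence C3, C11, C4, C1, C9, C2, C7. A methyl group forms one end of the chain at C3. C9 carries the acetoxy group through its single-bonded oxygen, and it also carries a vinyl group, made up of C2 and C7, whose terminal carbon C7 is a methylene end. C11, C4, C1 and C2 each bear one hydrogen.

As drawn, from left to right, this step is a [1,7]-sigmatropic hydrogen shift.

In the reactant, the double bonds are C2-C7, C1-C9 and C11-C4, and they alternate along the chain with the single bonds C9-C2, C4-C1 and C3-C11. H3 is one of the three hydrogens on C3, and C7 bears two hydrogens. C3 and C7 are the two ends of the chain, so H3 passes from one end to the other. The H3-C3 bond breaks, and the new H3-C7 bond forms in the same step. These are the one bond that breaks and the one bond that forms as drawn. Along the chain, C2-C7 drops to a single bond, C1-C9 drops to a single bond and C11-C4 drops to a single bond. In the same step, C3-C11 rises to a double bond, C4-C1 rises to a double bond and C9-C2 rises to a double bond. The acetoxy group stays on C9 throughout, and the hydrogens on C11, C4, C1 and C2 stay on their carbons.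

In the product, C3 is a methylene end with two hydrogens, C7 is a methyl carbon that bears the former H3 among its three hydrogens, and C9 carries the acetoxy group on its new double bond to C2.

In this class one molecule passes through the saddle point; level, geometries and harmonic frequencies: B3LYP-D3(BJ)/def2-SVP; an ideal gas, 298.15 K, 1 atm; barriers count from the reactant at its lowest located minimum.

A Gibbs free energy of activation adds to the electronic barrier the changes in zero-point energy, thermal enthalpy and, times minus the temperature, entropy.

In electronic energy 22.8 kcal/mol, in free energy 22.7 kcal/mol: this reaction's correction comes to -0.1 kcal/mol.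

Over 333 counted reactions of the class: a median of -0.6 kcal/mol, -1.4 kcal/mol to 0.0 kcal/mol for four in five; here it lies inside that range.

For a further reaction of the class: its electronic barrier less 0.6 kcal/mol, margin 0.8 kcal/mol: enough in at least four of five counted reactions.

What the median correction gives here, 22.2 kcal/mol, misses the computed 22.7 kcal/mol by 0.5 kcal/mol: inside the margin.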